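`[CH:4]#[N+:6][CH2-:7].CS/[CH:1]=[CH:8]/C`

Two bonds have to be made: C4-C8 forms and C7-C1 forms. No bond of either molecule is broken outright. The partners are `[CH:4]#[N+:6][CH2-:7]`, a chain of three heavy atoms with a formal positive charge on N6 and a formal negative charge on C7, and the alkene `CS/[CH:1]=[CH:8]/C`, which carries a methylthio group on C1 and a methyl group on C8.

What becomes of the alkene? C8-C1 drops to a single bond, as the drawing of the product `CS[C@H:1]1[CH2:7][N:6]=[CH:4][C@@H:8]1C` has it. C4 and C7 are the two ends of the three-atom chain, and each is joined to one alkene carbon, so a ring closes. The ring of the drawn product counts five members: C1, C7, N6, C4 and C8. The formal charges of the chain are gone in it, and N6 and C4 are joined by a double bond.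

Where do the geometries come from? The two reactants, the saddle point and the product were each optimised at B3LYP-D3(BJ)/def2-SVP in the gas phase. Every other level named below is a single point on those structures.

How high is the saddle point above the two molecules, and how does the number differ from one level to the next? Before any energy, the convention: the level is B3LYP-D3(BJ)/def2-SVP in the gas phase and the energies are given in electronic energy, unless something else is named; a barrier is counted from the separated molecules.

What comes out at the level of the geometries and at the four others? Taken one level after another, with the saddle point and the minima on both sides kept as optimised at B3LYP-D3(BJ)/def2-SVP, the barrier in electronic energy above the separated molecules in the gas phase comes to 5.0 kcal/mol at B3LYP-D3(BJ)/def2-SVP, 3.3 kcal/mol at B3LYP-D3(BJ)/6-31G(d), 4.6 kcal/mol at M06-2X/6-31G(d), 7.7 kcal/mol at M06-2X/def2-TZVP and 7.5 kcal/mol at ωB97X-D/def2-SVP.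

How does the energy of the ring compare with that of the two molecules it is made from? The geometry's own level yields a reaction energy of -68.9 kcal/mol in electronic energy between the separate, relaxed molecules of the two sides at B3LYP-D3(BJ)/def2-SVP in the gas phase. With the other basis set under the same functional, the calculation finds a reaction energy of -72.6 kcal/mol in electronic energy between the separate, relaxed molecules of the two sides at B3LYP-D3(BJ)/6-31G(d)//B3LYP-D3(BJ)/def2-SVP in the gas phase. Next come a reaction energy of -79.4 kcal/mol in electronic energy between the separate, relaxed molecules of the two sides at M06-2X/6-31G(d)//B3LYP-D3(BJ)/def2-SVP in the gas phase and a reaction energy of -71.7 kcal/mol in electronic energy between the separate, relaxed molecules of the two sides at M06-2X/def2-TZVP//B3LYP-D3(BJ)/def2-SVP in the gas phase. The remaining single point has a reaction energy of -77.5 kcal/mol in electronic energy between the separate, relaxed molecules of the two sides at ωB97X-D/def2-SVP//B3LYP-D3(BJ)/def2-SVP in the gas phase.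

Which way, and by how much, does each barrier differ from that of the geometry's own level? In the same order of levels, in electronic energy in the gas phase, the change from B3LYP-D3(BJ)/def2-SVP to B3LYP-D3(BJ)/6-31G(d)//B3LYP-D3(BJ)/def2-SVP lowers the barrier, counted from the separated molecules, by 1.7 kcal/mol.

And for the second functional with its two basis sets? In electronic energy in the gas phase, the change from B3LYP-D3(BJ)/def2-SVP to M06-2X/6-31G(d)//B3LYP-D3(BJ)/def2-SVP moves the barrier, counted from the separated molecules, by 0.4 kcal/mol, which counts as about the same. In electronic energy in the gas phase, the change from B3LYP-D3(BJ)/def2-SVP to M06-2X/def2-TZVP//B3LYP-D3(BJ)/def2-SVP raises the barrier, counted from the separated molecules, by 2.7 kcal/mol.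

What of the third functional? In electronic energy in the gas phase, the change from B3LYP-D3(BJ)/def2-SVP to ωB97X-D/def2-SVP//B3LYP-D3(BJ)/def2-SVP raises the barrier, counted from the separated molecules, by 2.4 kcal/mol.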